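`N#Cc1ccc[c:4]([N+:9]#[C-:2])c1`

What sits at the atoms that react in this step, and which bonds are new on the product side?

Start with the left side of the drawing: a benzene ring carries an isocyano group on C4 and a cyano group on the ring carbon meta to C4, and the step is drawn as `N#Cc1ccc[c:4]([N+:9]#[C-:2])c1>>N#Cc1ccc[c:4]([C:2]#[N:9])c1`.

The step drawn here, read from left to right, is a rearrangement of an isocyanide to a nitrile.

In the isocyano group of the reactant, the ring carbon C4 is bonded to the nitrogen N9, and N9 is joined by a triple bond to the terminal carbon C2. The drawing gives N9 a formal positive charge and C2 a formal negative charge, and C2 has no partner beyond N9. Each ring neighbour of C4 is a carbon bearing hydrogen, and one of these two lies between C4 and the carbon that holds the cyano group. The product, isophthalonitrile, is a benzene ring with two cyano groups meta to each other. The new bond is C4-C2, and C4-N9 is gone. In the new cyano group, C2 is joined by a triple bond to N9, which is the terminal atom. The drawing of the product carries no formal charges.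

A reaction energy is the difference between the reactant and the product, each at its lowest located minimum; the geometries come from B3LYP-D3(BJ)/def2-SVP and stay the same at both levels; all energies are electronic energies in the gas phase.

This step's reaction energy reads -19.0 kcal/mol at B3LYP-D3(BJ)/def2-SVP and -20.6 kcal/mol at B3LYP-D3(BJ)/def2-TZVP, a shift of -1.6 kcal/mol.

For this class (192 counted steps), shifts run from -1.7 kcal/mol to -1.3 kcal/mol in eight cases of ten, with a median of -1.6 kcal/mol; this step, one of those counted, lies inside that span.

On a further step of the class, the reaction energy at B3LYP-D3(BJ)/def2-TZVP is estimated as the one at B3LYP-D3(BJ)/def2-SVP less 1.6 kcal/mol, allowing 0.3 kcal/mol (how far that span reaches from its median); that margin is on the change of level alone.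

Worked on this step, -19.0 kcal/mol less 1.6 kcal/mol makes -20.6 kcal/mol: the value at B3LYP-D3(BJ)/def2-TZVP, to the tenth.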